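When a methoxycarbonyl group replaces a hydrogen on the very carbon that gains a new bond, what happens at the transition state? The methoxycarbonyl member is drawn as `COC(=O)[CH:4]=[N+:8]=[N-:3].CCN(C)[C:2]#[N:5]>>CCN(C)[C:2]1=[N:5][N:3]=[N:8][C@@H:4]1C(=O)OC`. In it C4-C2 forms between the diazo carbon and the cyano carbon, and N3-N5 forms between the two end nitrogens, so a ring of five atoms closes. The hydrogen member starts from `C=[N+]=[N-]` and meets the same partner, `CCN(C)C#N`.

The two reactions differ in one group, and that group sits on C4, an atom that gains a bond. N3, at the other end of the diazo unit, stands two bonds from C4. Does the barrier respond to the change? Does the bond at C4 respond, the bond at N3, or both? And where does the step end?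

As for the energies, what follows is electronic energy at ωB97M-V/def2-TZVP on geometries from B3LYP-D3(BJ)/def2-SVP in the gas phase wherever nothing else is named, with each barrier counted from the separated molecules. In the calculation, going from the hydrogen member to the methoxycarbonyl member raises the barrier in electronic energy above the separated molecules at ωB97M-V/def2-TZVP//B3LYP-D3(BJ)/def2-SVP in the gas phase by 3.5 kcal/mol, from 21.1 kcal/mol to 24.6 kcal/mol. With the method of the geometries, the barrier in electronic energy above the separated molecules at B3LYP-D3(BJ)/def2-SVP in the gas phase for the methoxycarbonyl member, 20.4 kcal/mol, is higher than that for the hydrogen member, 18.1 kcal/mol.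

Now the two transition states. The group stands on C4. The bond to ask about next is C4-C2. Bond orders are Wiberg bond orders in the IAO basis, at B3LYP-D3(BJ)/def2-SVP. The optimised structures show 2.08 Å for C4-C2 and 2.15 Å for N3-N5 at the transition state of the methoxycarbonyl member, beside 2.09 Å for C4-C2 and 2.32 Å for N3-N5 at the transition state of the hydrogen member. Set side by side, the two members are about the same in the C4-C2 distance and the share of its change in bond order that C4-C2 has made, all at the transition state.

What of N3-N5, at the other end of the diazo unit? In the computed structures, N3-N5 at the transition state of the methoxycarbonyl member, 2.15 Å, is shorter than that bond at the transition state of the hydrogen member, 2.32 Å. In bond order, the share of its change in bond order that N3-N5 has made at the transition state of the methoxycarbonyl member, 29%, is larger than that at the transition state of the hydrogen member, 22%. Where do the two saddle points stand along the path? The transition state is early in both members.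

Each member ends in a ring of five atoms. For the step as a whole, the reaction energy in electronic energy between the separate, relaxed molecules of the two sides at ωB97M-V/def2-TZVP//B3LYP-D3(BJ)/def2-SVP in the gas phase for the methoxycarbonyl member, -18.9 kcal/mol, is higher than that for the hydrogen member, -26.9 kcal/mol.

And the barrier beside the N3-N5 distance at the transition state?

In this pair the lower barrier in electronic energy above the separated molecules at ωB97M-V/def2-TZVP//B3LYP-D3(BJ)/def2-SVP in the gas phase goes with the longer N3-N5 distance at the transition state.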